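Start with me at the reactant end of the path, with the two partners exactly as drawn. What do you have in front of you? One partner is the carbonyl oxide `FC(F)(F)[C:8](C(F)(F)F)=[O+:6][O-:4]`. Its carbon, C8, has three neighbours: the carbons of two trifluoromethyl groups and O6, to which it is joined by a double bond. O6 carries a formal plus charge and is bonded to O4, the terminal oxygen, which carries a formal minus charge. The other partner is the alcohol `Fc1cc(F)cc(C[OH:5])c1`. Its ring has six carbons; two of them bear fluorine, and a third bears the methylene group that holds O5, and O5 holds H5.

Now read the whole change as drawn: `FC(F)(F)[C:8](C(F)(F)F)=[O+:6][O-:4].Fc1cc(F)cc(C[OH:5])c1>>Fc1cc(F)cc(C[O:5][C:8](C(F)(F)F)(C(F)(F)F)[O:6][OH:4])c1`.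

The step drawn here, read from left to right, is an addition of the O-H bond of a single water or alcohol molecule across a carbonyl oxide, computed in the gas phase.

Which bonds must change? Compare the two sides atom by atom. O5 is bonded to H5 in the alcohol and to C8 in the product, and the former H5 sits on O4 in the product. C8-O5 forms, O4-H5 forms and O5-H5 breaks. C8-O6 drops to a single bond, and both formal charges are gone from the drawing. C8 now holds O5, O6 and the two trifluoromethyl groups.

Two conventions for what comes next. Please unless the sentence names something else, read every energy as electronic energy at B3LYP-D3(BJ)/def2-SVP in the gas phase and every barrier as measured from the complex of the two partners. Also, by bond order is meant the Wiberg bond order in the IAO basis.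

Where does the transition state lie? The transition state lies at 38% of the stretch of the path in which the bonds change. Put your eye on C8-O5, O4-H5 and O5-H5 there: at 38% of the stretch of the path in which the bonds change, the electronic energy at B3LYP-D3(BJ)/def2-SVP in the gas phase is 2.7 kcal/mol above the complex of the two partners, with C8-O5 at 2.01 Å (bond order 0.32), O4-H5 at 1.61 Å (0.19), O5-H5 at 1.03 Å (0.68).

How high is this saddle point? Its climb comes out as a 2.7 kcal/mol barrier at B3LYP-D3(BJ)/def2-SVP in the gas phase, in electronic energy, above the complex of the two partners. Beside it stands a 3.1 kcal/mol barrier at ωB97M-V/def2-TZVP//B3LYP-D3(BJ)/def2-SVP in the gas phase, in electronic energy, above the complex of the two partners.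

And how far have the bond changes come at that saddle point? Judged by how far the bond changes have come at the transition state, 22% on average (under 40% early, over 60% late), the transition state is early; the per cent of the stretch says where it lies on the way, which is another measure.

The path has a single stage.

Now go on along the path, and watch H5 between O4 and O5, along with C8-O5: at 74% of the stretch of the path in which the bonds change, the electronic energy at B3LYP-D3(BJ)/def2-SVP in the gas phase is 20.5 kcal/mol below the complex of the two partners, with C8-O5 at 1.66 Å (bond order 0.80), O4-H5 at 1.00 Å (0.72), O5-H5 at 1.60 Å (0.14).

Note that the point at 74% of that stretch is not the path's end: its energy stands 27.9 kcal/mol above the minimum at the product end of the path.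

For the whole step, the calculation arrives at a reaction energy of -48.4 kcal/mol at B3LYP-D3(BJ)/def2-SVP in the gas phase, in electronic energy, between the minima at the two ends of the path.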